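Start with what the forecaster could see, and what it could not. It saw the drawn structures, the list of bonds that change, and the method to be used. It saw no energy, no length, no bond order. You are in the same position for the next few minutes, so look at the molecule with me: `C[N:1](C)[C:2](=[O:9])[C:7](=O)NO`.

What is bonded to what? N1 carries two methyl groups and is attached to C2. C2 bears the oxygen O9 and is joined to C7, a second carbonyl carbon, which carries the hydroxylamino group. The products are `[O+:9]#[C-:2]` and `C[N:1](C)[C:7](=O)NO`. Read the change off the drawing: C2 departs with O9 as carbon monoxide, and N1 ends up on C7. In bonds, N1-C7 forms, C7-C2 breaks, and N1-C2 breaks. N1, C2 and C7 make a triangle, and O9 hangs outside it.

How did the forecast run from there? The forecaster pictured N1 bridging the two carbonyl carbons, partly attached to each. It reasoned that the nitrogen would have to give up its amide conjugation with C2 before it could win any with C7. It argued that the link between the two carbonyl carbons would have to be stretched while the triple bond of the departing carbon monoxide would be only partly developed. The forecaster thought the dimethylamino group should help the shift as a donor, and it thought the hydroxylamino group on C7 should make that carbon a poorer acceptor. It saw no ionic or radical shortcut that could ease the way, so it expected a cost above that of ordinary amide chemistry.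

And the geometry? The forecaster expected the old bond from N1 to C2 to be stretched beyond a normal amide length yet still interacting. The new bond from N1 to C7 was expected to be the longer of the two, since the forecaster reasoned that the new bond should trail the old one where a fragment is being expelled. As the forecaster thought the two partial bonds should be of like order, and the overall change should release no great energy, it expected a saddle point in the middle of the path.

Now to the optimised structures, bond by bond. Take the bond that N1 gives up. The calculation has N1-C2 measuring 1.35 Å at the reactant end of the path, and then N1-C2 measuring 1.68 Å at the transition state. On that distance, the forecast of 1.85 Å for N1-C2 is 0.17 Å longer than the calculated value.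

What about the bond that N1 makes? The saddle point shows N1-C7 measuring 1.63 Å, on the way to N1-C7 measuring 1.38 Å at the product end of the path. The blind forecast of 2.05 Å for N1-C7 at the transition state is 0.42 Å longer than the calculated value.

The third side of the triangle completes the picture: the computed path has C7-C2 measuring 1.54 Å at the reactant end of the path and C7-C2 measuring 1.69 Å at the transition state.

How far has each bond come? A convention is needed here: by bond order is meant the Wiberg bond order in the IAO basis, by charge the IAO charge, at B3LYP-D3(BJ)/def2-SVP. By that count, N1-C7 has made 57% of its change in bond order at the transition state, and N1-C2 has made 51% of its change in bond order. The forecast that the new bond would trail the old one does not hold: it is slightly ahead by this count, and slightly shorter. For the carbon-carbon side, C7-C2 has made 32% of its change in bond order. Over the triangle, on average the three forming and breaking bonds stand at 47% of their change in bond order. Where does that leave the saddle point along the path? The blind forecast that the transition state would be central holds: the saddle point is central.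

Last comes the height, and you need the bookkeeping for it: barriers are counted from the minimum at the reactant end of the path; unless something else is named they are given in electronic energy, in the gas phase, at ωB97M-V/def2-TZVP//B3LYP-D3(BJ)/def2-SVP. The two ends of the path are separated by a reaction energy in electronic energy between the minima at the two ends of the path at ωB97M-V/def2-TZVP//B3LYP-D3(BJ)/def2-SVP in the gas phase that comes to 6.3 kcal/mol. The climb to the triangle comes out as a 69.5 kcal/mol barrier in electronic energy above the minimum at the reactant end of the path at ωB97M-V/def2-TZVP//B3LYP-D3(BJ)/def2-SVP in the gas phase. Concerning this height, the blind forecast of 62.0 kcal/mol for the barrier in electronic energy above the minimum at the reactant end of the path at ωB97M-V/def2-TZVP//B3LYP-D3(BJ)/def2-SVP in the gas phase lies 7.5 kcal/mol under the calculated value.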